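Which of the two orientations open to `[O-:4][N+:3]#[C:5]Cl` as it adds across the carbon-carbon double bond of `[CH2:6]=[CH:1]C(=O)C1CC1` has the smaller barrier, and in what do the two transition states differ?

The bonds change in a ring of five atoms: C5, N3 and O4 of `Cl[C:5]#[N+:3][O-:4]`, and C1 and C6 of `O=C(C1CC1)[CH:1]=[CH2:6]`. One molecule reacts through a chain of three heavy atoms: C5 carries the chlorine and is triple-bonded to N3, and N3, with a formal positive charge, is singly bonded to O4, with a formal negative charge. In the other molecule, C1 carries the carbonyl group with the cyclopropyl ring on it, and C6 is the methylene end of the double bond. Each end of the chain has to meet one carbon of the double bond, and there are two ways to pair them.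

On the substituted carbon at oxygen path, `Cl[C:5]#[N+:3][O-:4].O=C(C1CC1)[CH:1]=[CH2:6]>>O=C(C1CC1)[C@H:1]1[O:4][N:3]=[C:5](Cl)[CH2:6]1`, C5-C6 and O4-C1 form, and the product is `O=C(C1CC1)[C@@H]1CC(Cl)=NO1`. Here the carbon with the carbonyl group ends up bonded to the ring oxygen. On the substituted carbon at carbon path, `Cl[C:5]#[N+:3][O-:4].O=C(C1CC1)[CH:1]=[CH2:6]>>O=C(C1CC1)[C@@H:1]1[C:5](Cl)=[N:3][O:4][CH2:6]1`, C5-C1 and O4-C6 form, and the product is `O=C(C1CC1)[C@H:1]1[CH2:6][O:4][N:3]=[C:5]1Cl`. Here the carbon with the carbonyl group ends up bonded to the carbon that holds the chlorine. On either path, C5-N3 drops to a double bond and C1-C6 drops to a single bond. Each product has a five-membered ring with O4 and N3 side by side and the chlorine still on C5. The carbonyl group and the cyclopropyl ring take no part in the bond changes. In both transition states, the carbonyl group is s-cis to the reacting double bond beside it.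

Three questions are open. How far have the new bonds come at each transition state? How high is each barrier from the common starting point? And how do the two products compare in energy?

By bond order is meant the Wiberg bond order in the IAO basis, at B3LYP-D3(BJ)/def2-SVP. Take the substituted carbon at oxygen path, where the methylene end meets C5 and the carbon with the carbonyl group meets O4. The optimised structure has lengths of 2.26 Å for C5-C6 and 2.50 Å for O4-C1 at the transition state of the substituted carbon at oxygen path. In terms of bond order, C5-C6 has covered 24% of the way to its product bond order, and O4-C1 has covered 15% of the way to its product bond order.

Now the substituted carbon at carbon path, where the pairing is exchanged: the carbon with the carbonyl group meets C5, and the methylene end meets O4. Its saddle point shows lengths of 2.34 Å for C5-C1 and 2.27 Å for O4-C6 at the transition state of the substituted carbon at carbon path. By the same measure, C5-C1 has covered 23% of the way to its product bond order, and O4-C6 has covered 25% of the way to its product bond order.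

Both paths start from the same two molecules, and the height of each barrier is the next thing to settle. Barriers are counted from the separated molecules; unless something else is named they are given in electronic energy, in the gas phase, at ωB97M-V/def2-TZVP//B3LYP-D3(BJ)/def2-SVP. Setting the two paths side by side, going from the substituted carbon at carbon path to the substituted carbon at oxygen path lowers the barrier in electronic energy above the separated molecules at ωB97M-V/def2-TZVP//B3LYP-D3(BJ)/def2-SVP in the gas phase by 1.7 kcal/mol, from 6.9 kcal/mol to 5.2 kcal/mol. With both barriers in hand, the substituted carbon at oxygen path is favoured over the substituted carbon at carbon path, of the paths computed.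

What sets the two transition states apart? Where does each stand on its path? The transition state is early in both paths. And how do the two new bonds stand relative to each other on the second path? In the calculation, O4-C6 and C5-C1 are about equally far along at the transition state of the substituted carbon at carbon path.

The two products are isomers, and their energies are the remaining question. The reaction energy in electronic energy between the separate, relaxed molecules of the two sides at ωB97M-V/def2-TZVP//B3LYP-D3(BJ)/def2-SVP in the gas phase on the substituted carbon at carbon path, -58.1 kcal/mol, is higher than that on the substituted carbon at oxygen path, -60.9 kcal/mol.

For comparison with the gap above, the barrier in electronic energy above the separated molecules at B3LYP-D3(BJ)/def2-SVP in the gas phase on the substituted carbon at oxygen path, 0.3 kcal/mol, is lower than that on the substituted carbon at carbon path, 1.9 kcal/mol.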